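The forecaster had the drawn structures, the bonds that change, the level and the medium in front of it. It had no number of the calculation. The reaction it could read is this one: `Fc1ccccc1[C:3]([CH:10]=[C:8]=[O:2])=[O:5].C[C:1](C(F)(F)F)=[O:9]>>C[C@@:1]1(C(F)(F)F)[O:5][C:3](c2ccccc2F)=[CH:10][C:8](=[O:2])[O:9]1`.

As drawn, from left to right, this step is a [4+2] cycloaddition of an alpha-oxoketene with a carbonyl compound to a 1,3-dioxin-4-one.

Partner A is `[O:2]=[C:8]=[CH:10][C:3](=[O:5])c1ccccc1F`, which bears O2, C3, O5, C8 and C10, and partner B is `C[C:1](=[O:9])C(F)(F)F`, which bears C1 and O9. The drawn product holds a six-membered ring. O5-C1 forms and C8-O9 forms. C3-C10 rises to a double bond, O5-C3 drops to a single bond, C10-C8 drops to a single bond and C1-O9 drops to a single bond.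

What did the structures suggest about the two new bonds? The forecaster reasoned that C8 was the most electrophilic site in either partner and that O9 was the natural nucleophile. It expected C8-O9 to be the leading bond. The forecaster judged O5 a weak nucleophile. It thought the trifluoromethyl group on C1 would pull the second bond along. The forecaster concluded that C8-O9 would be the shorter bond at the transition state and that O5-C1 would stay long.

And the barrier and the look of the transition state? The forecaster thought the in-plane orbitals of the ketene would allow attack at C8 without twisting. It reasoned that the trifluoromethyl group would lower the donor ability of O9, and it expected this to slow the step. The forecaster pictured one new bond largely made and the other partly made, and it concluded that the transition state would be central.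

What do the two partners offer each other before any bond is made? The frontier orbitals begin with the HOMO of partner A at -7.1 eV at B3LYP-D3(BJ)/def2-SVP and the LUMO of partner A at -2.0 eV at B3LYP-D3(BJ)/def2-SVP. Beside them stand the HOMO of partner B at -7.9 eV at B3LYP-D3(BJ)/def2-SVP and the LUMO of partner B at -1.7 eV at B3LYP-D3(BJ)/def2-SVP. The gap from the HOMO of partner A to the LUMO of partner B at B3LYP-D3(BJ)/def2-SVP, 5.5 eV, is smaller than the gap from the HOMO of partner B to the LUMO of partner A at B3LYP-D3(BJ)/def2-SVP, 5.9 eV.

How long are the new bonds at the top of the path? The calculation locates a saddle point with a single imaginary frequency of 208i cm-1. For the bond to C1, the optimised structures have an O5-C1 distance of 2.03 Å at the transition state and then an O5-C1 distance of 1.42 Å at the product end of the path. The blind forecast of 2.20 Å for O5-C1 at the transition state came out 0.17 Å too long.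

The bond to C8 comes next. Here the calculation has a C8-O9 distance of 2.04 Å and then a C8-O9 distance of 1.39 Å at the product end of the path. The blind forecast of 1.85 Å for C8-O9 at the transition state came out 0.19 Å too short.

How far have these two bonds come in electronic terms? The charges are IAO charges and the bond orders are of Wiberg's kind, in the IAO basis, at B3LYP-D3(BJ)/def2-SVP. The bond order of O5-C1 at the transition state, 0.25, and that of C8-O9, 0.23, are about the same. O5-C1 has made 25% of its change in bond order at the transition state, and C8-O9 has made 23% of its change in bond order. The two forming bonds have made 24% of their change in bond order on average. The blind forecast that the transition state would be central does not hold: the saddle point is early.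

What does the motion over the saddle point look like? O5-C1 makes up 34% of the stretching of the two forming bonds in the imaginary mode, and C8-O9 makes up 66% of the stretching of the two forming bonds in the imaginary mode. The path has a single stage, and along the path O5-C1 and C8-O9 change together.

What has happened meanwhile to the bonds already present? Along the chain of partner A, the transition state holds a bond order of 1.25 for C3-C10 at the transition state and a bond order of 1.41 for C10-C8. The two carbonyl-type links of that partner stand at a bond order of 1.51 for O5-C3 and a bond order of 2.08 for O2-C8. In partner B there is a bond order of 1.61 for C1-O9.

And the atoms at the ends of the new bonds? One oxygen appears as O5 with a charge of -0.49 e at the reactant end of the path, beside O5 with a charge of -0.45 e at the transition state. The other oxygen appears as O9 with a charge of -0.38 e at the reactant end of the path, beside O9 with a charge of -0.43 e at the transition state.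

The last question is how high the climb is. Barriers are counted from the complex of the two partners; unless something else is named they are given in electronic energy, in the gas phase, at PBE0-D3(BJ)/def2-SVP//B3LYP-D3(BJ)/def2-SVP. Ring closure comes with a reaction energy of -30.9 kcal/mol in electronic energy between the minima at the two ends of the path at PBE0-D3(BJ)/def2-SVP//B3LYP-D3(BJ)/def2-SVP in the gas phase. Keeping the structures of the saddle point and of the minima on both sides as B3LYP-D3(BJ)/def2-SVP gave them, the barrier in electronic energy above the complex of the two partners in the gas phase is 5.9 kcal/mol at B3LYP-D3(BJ)/def2-SVP, 9.8 kcal/mol at ωB97M-V/def2-TZVP, 11.1 kcal/mol at ωB97X-D/6-311+G(d,p), 11.1 kcal/mol at ωB97X-D/def2-TZVP and 4.8 kcal/mol at PBE0-D3(BJ)/def2-SVP. The blind forecast of 16.0 kcal/mol for the barrier in electronic energy above the complex of the two partners at PBE0-D3(BJ)/def2-SVP//B3LYP-D3(BJ)/def2-SVP in the gas phase came out 11.2 kcal/mol too high. PBE0-D3(BJ)/def2-SVP puts this step's reaction energy too low: on the same geometries ωB97M-V/def2-TZVP gives -23.4 kcal/mol.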